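To the forecaster, the first thought on seeing `C=[C:4]=[C:2](C)O[CH2:3][CH2:6]N` was that a saturated carbon would have to migrate from one carbon to another. The structures as drawn show what this involves. C6 is a methylene group that carries the amino group. In the reactant it is joined to C3, the methylene group on the ether oxygen. In the product `C=[C:4](/[C:2](C)=[O+]\[CH2-:3])[CH2:6]N` it is joined to C4, the central carbon of the allene. The oxygen and C2 lie between C3 and C4, so the reacting atoms C3, oxygen, C2, C4 and C6 make up a ring of five atoms at the transition state. The C3-C6 bond breaks and the C6-C4 bond forms. The product is drawn with a positive formal charge on the oxygen and a negative formal charge on C3.

The forecaster reasoned that the breaking bond was an ordinary single bond between two saturated carbons. It reasoned that nothing in the reactant would weaken this bond. The electrons left behind were expected to sit on C3 next to a positively charged centre. The forecaster judged that such a product, with its charges separated and no medium to support them, should lie high in energy. The amino group was expected to help little, since the forecaster thought that the migrating carbon would stay tetrahedral. The methyl group on C2 was expected to give mild support to the positive centre. The forecaster concluded that this support would not offset the cost of breaking the bond and separating the charges. A high barrier was therefore expected for a migration across the five-membered ring. The forecaster argued that the transition state should be late because the product should be high in energy. It pictured C6 bridging C3 and C4 with both partial bonds stretched, and it expected the forming contact to be the slightly longer one.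

The geometry comes before the energy. For the migrating carbon, the calculation gives lengths of 2.07 Å for C6-C4 and 2.27 Å for C3-C6 at the transition state. These values stand against C3-C6 at 1.53 Å at the reactant end of the path and C6-C4 at 1.52 Å at the product end of the path. The guess that the forming contact would be the slightly longer one at the transition state does not hold: it is the shorter one. The saddle point carries a single imaginary frequency of 601i cm-1, and the path has a single stage. How far each bond has changed is a question of bond order, and for it the charges are IAO charges and the bond orders are of Wiberg's kind, in the IAO basis, at B3LYP-D3(BJ)/def2-SVP. The calculation gives a C6-C4 bond order of 0.45 at the transition state and a C3-C6 bond order of 0.39. The allene bond next to the migration terminus shows a C2-C4 bond order of 1.50. Over the two bonds of the migration, on average the two forming and breaking bonds stand at 53% of their change in bond order. The atom drawn as the negative centre of the product is C3, for which the calculation gives a charge of -0.05 e on C3 at the reactant end of the path and a charge of -0.15 e on C3 at the transition state.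

The energies need a convention: the level is ωB97M-V/def2-TZVP//B3LYP-D3(BJ)/def2-SVP in the gas phase and the energies are given in electronic energy, unless something else is named; a barrier is counted from the minimum at the reactant end of the path. For the climb the calculation gives a 77.4 kcal/mol barrier in electronic energy above the minimum at the reactant end of the path at ωB97M-V/def2-TZVP//B3LYP-D3(BJ)/def2-SVP in the gas phase. For the step as a whole it gives a reaction energy of 41.7 kcal/mol in electronic energy between the minima at the two ends of the path at ωB97M-V/def2-TZVP//B3LYP-D3(BJ)/def2-SVP in the gas phase.

The verdicts go item by item. On the forming bond, the blind forecast of 2.20 Å for C6-C4 at the transition state came out 0.13 Å too long, which counts as a hit. On the breaking bond, the forecast of 2.15 Å for C3-C6 came out 0.12 Å too short, which counts as a hit. On the position of the saddle point along the path, the blind forecast that the transition state would be late does not hold: this is a central transition state. On the height of the climb, the blind forecast of 68.0 kcal/mol for the barrier in electronic energy above the minimum at the reactant end of the path at ωB97M-V/def2-TZVP//B3LYP-D3(BJ)/def2-SVP in the gas phase came out 9.4 kcal/mol too low.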